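`[CH2:3]=[NH+:8][CH2-:5].CCO[C:4]#[CH:9]`

The ring in which the bonds change has five atoms, C3, N8, C5, C4 and C9, in the reaction `[CH2:3]=[NH+:8][CH2-:5].CCO[C:4]#[CH:9]>>CCO[C:4]1=[CH:9][CH2:3][NH:8][CH2:5]1`. One partner is an azomethine ylide: N8 carries a hydrogen and a formal positive charge, C3 is a methylene end doubly bonded to N8, and C5 is a methylene end with a formal negative charge, singly bonded to N8. Neither carbon end of the dipole bears a substituent. The other partner is ethoxyacetylene, a terminal alkyne: C4 and C9 are joined by a triple bond, C4 bears the ethoxy group through its oxygen, and C9 bears a hydrogen. Two bonds form: C3-C9 joins the doubly bonded end of the dipole to the hydrogen-bearing alkyne carbon, and C5-C4 joins the negatively charged end to the ethoxy-bearing carbon. C3-N8 drops to a single bond, and C9-C4 drops to a double bond. The new five-membered ring is neutral, and N8 in it is a secondary amine nitrogen.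

Of this reaction's class 39 reactions are computed by us and summarised on a card (the numbers of one class's reactions, counted together); each is, as drawn, a 1,3-dipolar cycloaddition of an azomethine ylide to an alkyne; all of them pair an azomethine ylide with a terminal alkyne; of each the card counts the path that bonds the substituted carbon of the alkyne to an unsubstituted carbon end of the dipole; in all they have 7 to 11 non-hydrogen atoms. All energies here are electronic, at ωB97M-V/def2-TZVP//B3LYP-D3(BJ)/def2-SVP in the gas phase, and a barrier is measured from the separated molecules. The card's barriers: median -0.1 kcal/mol; eight in ten from -2.4 kcal/mol to 1.9 kcal/mol; where a barrier bears a minus sign the saddle point lies below the separated molecules. With each member left out in turn, the median of the others misses its barrier by 1.7 kcal/mol on the mean and comes within two kcal/mol for 69% of them. Without this reaction in the count the card's median, its estimate, is -0.2 kcal/mol. This reaction's own calculation finds a barrier of 1.0 kcal/mol. Among the card's barriers this one lies inside the span that holds eight of ten. Estimate and calculation lie 1.2 kcal/mol apart, the estimate too low; on the mean the card errs by 1.7 kcal/mol, so this miss is the smaller. The card tells the two forming bonds by their length: in each of its reactions the shorter one and the longer one; at the saddle point, the shorter forming bond (C5-C4 here): between 2.39 Å and 2.53 Å in eight of ten of the card's reactions, 2.51 Å by the card's estimate, 2.44 Å in the calculation; the longer forming bond (C3-C9 here): between 2.51 Å and 2.66 Å in eight of ten of the card's reactions, 2.55 Å by the card's estimate, 2.71 Å in the calculation.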